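In `CS/[CH:7]=[CH:9]/[CH:1]=[CH2:2].c1coc([CH:3]=[O:5])n1>>CS[C@@H:7]1[CH:9]=[CH:1][CH2:2][O:5][C@@H:3]1c1ncco1`, the methylthio group sits on C7, at one end of the chain of four carbons C7, C9, C1 and C2, and the other end, C2, is a bare methylene carbon. The inner carbons C9 and C1 each carry one hydrogen. In the second molecule the carbonyl carbon C3 bears a hydrogen and an oxazole ring, joined through the ring carbon that lies between the ring oxygen and the ring nitrogen; O5 is the carbonyl oxygen. As drawn, from left to right, this step is a hetero-Diels-Alder reaction of a diene with a heterodienophile. Two bonds form: C7-C3 and C2-O5. C9-C1 rises to a double bond. C7-C9 drops to a single bond, C1-C2 drops to a single bond, and C3-O5 drops to a single bond. At the saddle point the reacting atoms form a ring of six atoms, and the arrangement is endo.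

How high is this saddle point, and from what is its height counted? Does the number stay put when the energy of the same structures is taken at another level? The setting, unless another is named: electronic energy, ωB97M-V/def2-TZVP//B3LYP-D3(BJ)/def2-SVP, the gas phase, with a barrier measured from the separated molecules. For this step the calculation yields a barrier that comes to 22.9 kcal/mol above the separated molecules, in electronic energy at ωB97M-V/def2-TZVP//B3LYP-D3(BJ)/def2-SVP in the gas phase.

The two molecules also form a complex, a minimum at the reactant end of the path, and that minimum offers a second zero. The same saddle point, taken from that minimum, has a barrier that comes to 26.5 kcal/mol above the complex of the two partners, in electronic energy at ωB97M-V/def2-TZVP//B3LYP-D3(BJ)/def2-SVP in the gas phase. What gap separates the two zeros at the level that supplied the structures? Counted from the complex of the two partners the barrier in electronic energy at B3LYP-D3(BJ)/def2-SVP in the gas phase is 5.9 kcal/mol higher than counted from the separated molecules. Keep basis-set superposition in mind: with a double-zeta basis, partners that sit close use each other's basis functions, so the complex and the saddle point both come out a few kcal/mol too low relative to the separated molecules.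

The next question concerns the level alone, with every structure left as it stands. In the calculation, keeping the structures of the saddle point and of the minima on both sides as B3LYP-D3(BJ)/def2-SVP gave them, the barrier in electronic energy above the separated molecules in the gas phase is 16.4 kcal/mol at B3LYP-D3(BJ)/def2-SVP, 27.2 kcal/mol at B3LYP/6-31G(d), 18.3 kcal/mol at M06-2X/6-31G(d), 22.2 kcal/mol at M06-2X/def2-TZVP and 22.9 kcal/mol at ωB97M-V/def2-TZVP. Each of these entries can then be set against the level of the geometries itself. In electronic energy in the gas phase, the change from B3LYP-D3(BJ)/def2-SVP to B3LYP/6-31G(d)//B3LYP-D3(BJ)/def2-SVP raises the barrier, counted from the separated molecules, by 10.8 kcal/mol. Next, in electronic energy in the gas phase, the change from B3LYP-D3(BJ)/def2-SVP to M06-2X/6-31G(d)//B3LYP-D3(BJ)/def2-SVP raises the barrier, counted from the separated molecules, by 1.9 kcal/mol. Finally, in electronic energy in the gas phase, the change from B3LYP-D3(BJ)/def2-SVP to M06-2X/def2-TZVP//B3LYP-D3(BJ)/def2-SVP raises the barrier, counted from the separated molecules, by 5.8 kcal/mol.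

Where does the step lead? Its end point is a six-membered ring that holds one oxygen atom and the double bond between C9 and C1, with the methylthio group and the oxazole ring on neighbouring ring carbons. The step has a reaction energy that comes to -17.3 kcal/mol between the minima at the two ends of the path, in electronic energy at B3LYP-D3(BJ)/def2-SVP in the gas phase. The path ends with a reaction energy that comes to -21.6 kcal/mol between the minima at the two ends of the path, in electronic energy at ωB97M-V/def2-TZVP//B3LYP-D3(BJ)/def2-SVP in the gas phase.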